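What happens when this pyrone meets this alkyne, and how high is the barrier?

Start with the groups on and next to the reacting atoms in the step as drawn, `O=c1o[cH:7][cH:2][c:1](C(F)(F)F)[cH:3]1.CC(=O)[C:8]#[CH:9]>>CC(=O)[C:8]1=[CH:9][C@@H:3]2C(=O)O[C@H:7]1[CH:2]=[C:1]2C(F)(F)F`.

As drawn, from left to right, this step is a Diels-Alder reaction of a 2-pyrone with an alkyne.

Take the pyrone. It is a six-membered ring of five carbons and one oxygen, and the ring carbonyl carbon is bonded to that oxygen and to C3. C3 bears one hydrogen and stands next to the carbonyl carbon. C7 bears one hydrogen and stands next to the ring oxygen. C1 carries the trifluoromethyl group, and C2 carries a hydrogen. As drawn, C7 is double-bonded to C2, C1 is double-bonded to C3, and a single bond joins C1 and C2.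

The alkyne is a short chain. C8 carries the acetyl group and is triple-bonded to C9, the terminal carbon, which bears one hydrogen.

In the pyrone, C3 and C7 are the reacting atoms, with C1 and C2 lying between them. Two bonds must form. C3-C9 joins the ring carbon beside the carbonyl to the hydrogen-bearing end of the alkyne, and C7-C8 joins the ring carbon beside the oxygen to the acetyl-bearing end. No bond breaks as drawn.

Four further bonds change order. C3-C1 drops to a single bond, C2-C7 drops to a single bond, C1-C2 rises to a double bond, and C8-C9 goes from a triple bond to a double bond.

New in the product is a six-membered carbon ring through C3, C9, C8, C7, C2 and C1, spanned by the ester link of carbonyl carbon and oxygen. C3 and C7 are now bridgehead carbons, each with one hydrogen.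

Both barriers count from the separated molecules, at B3LYP-D3(BJ)/def2-SVP in the gas phase, with geometries and harmonic frequencies of that level; in this class two molecules meet at the saddle point.

Vibrations keep half a quantum each even at absolute zero: the zero-point energy; its change on the way to the saddle point goes into the barrier.

13.8 kcal/mol in electronic energy, 14.6 kcal/mol with zero-point energy: a correction of +0.8 kcal/mol.

Four in five of 157 counted reactions of the class show a correction from +0.5 kcal/mol to +1.0 kcal/mol, median +0.7 kcal/mol.

For a further reaction of the class: its electronic barrier plus 0.7 kcal/mol, margin 0.3 kcal/mol: enough in at least four of five counted reactions.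

Here: 13.8 kcal/mol plus 0.7 kcal/mol makes 14.5 kcal/mol, against 14.6 kcal/mol computed: 0.1 kcal/mol apart, inside the margin.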